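`C/[CH:9]=[CH:7]\[CH2:4][O:6]/[CH:8]=[CH:3]/c1ccccc1F`

Six atoms make up the ring in which the bonds change, C3, C8, O6, C4, C7 and C9, and the reaction as drawn lays them out: `C/[CH:9]=[CH:7]\[CH2:4][O:6]/[CH:8]=[CH:3]/c1ccccc1F>>C[C@H:9]([CH:7]=[CH2:4])[C@H:3](c1ccccc1F)[CH:8]=[O:6]`. Reading around that ring, C3-C9 forms and O6-C4 breaks. C8-O6 rises to a double bond, and so does C4-C7. C3-C8 drops to a single bond, and so does C7-C9. As drawn, from left to right, this step is a Claisen-type [3,3]-sigmatropic rearrangement of an allyl vinyl or allyl aryl ether, sulfide or amine. At the saddle point the six atoms lie roughly as in the boat form of cyclohexane, not as in its chair form.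

A sceptic stops here and asks what has to be known before anyone quotes "the barrier". How high does the saddle point stand? Counted from where? Does the height belong to one level of theory alone?

A convention has to come before any energy: what follows is electronic energy at ωB97M-V/def2-TZVP on geometries from B3LYP-D3(BJ)/def2-SVP in the gas phase, with each barrier counted from the reactant at its lowest located minimum, wherever nothing else is named. On that count, the calculation finds a 36.4 kcal/mol barrier above the reactant at its lowest located minimum, in electronic energy at ωB97M-V/def2-TZVP//B3LYP-D3(BJ)/def2-SVP in the gas phase.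

Is that the only place to start the count? The path has a minimum of its own at its reactant end, and this gives a second starting point. Counted from there, the step has a 36.4 kcal/mol barrier above the minimum at the reactant end of the path, in electronic energy at ωB97M-V/def2-TZVP//B3LYP-D3(BJ)/def2-SVP in the gas phase.

Next comes the level. What do other levels make of the same saddle point and the same minima? The barrier in electronic energy above the reactant at its lowest located minimum in the gas phase, always with the saddle point and the minima on both sides as optimised at B3LYP-D3(BJ)/def2-SVP, comes to 29.6 kcal/mol at B3LYP-D3(BJ)/def2-SVP, 38.1 kcal/mol at M06-2X/def2-TZVP, 32.1 kcal/mol at PBE0-D3(BJ)/def2-TZVP, 36.2 kcal/mol at ωB97X-D/def2-TZVP and 36.4 kcal/mol at ωB97M-V/def2-TZVP.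

How far does each stand from the geometry's own level? The sceptic takes them one at a time. Going from B3LYP-D3(BJ)/def2-SVP to M06-2X/def2-TZVP//B3LYP-D3(BJ)/def2-SVP, in electronic energy in the gas phase, raises the barrier, counted from the reactant at its lowest located minimum, by 8.5 kcal/mol. Likewise, going from B3LYP-D3(BJ)/def2-SVP to PBE0-D3(BJ)/def2-TZVP//B3LYP-D3(BJ)/def2-SVP, in electronic energy in the gas phase, raises the barrier, counted from the reactant at its lowest located minimum, by 2.5 kcal/mol. And going from B3LYP-D3(BJ)/def2-SVP to ωB97X-D/def2-TZVP//B3LYP-D3(BJ)/def2-SVP, in electronic energy in the gas phase, raises the barrier, counted from the reactant at its lowest located minimum, by 6.6 kcal/mol.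

Where does the step lead? It leads to `C=C[C@@H](C)[C@@H](C=O)c1ccccc1F`. The path carries a reaction energy that comes to -8.3 kcal/mol between the minima at the two ends of the path, in electronic energy at B3LYP-D3(BJ)/def2-SVP in the gas phase. It also carries a reaction energy that comes to -12.7 kcal/mol between the minima at the two ends of the path, in electronic energy at ωB97M-V/def2-TZVP//B3LYP-D3(BJ)/def2-SVP in the gas phase.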